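`F[C@H:7]([CH:9]=[CH2:6])[C@@H:4](c1ccccc1)[CH:8]=[CH2:1]`

As drawn, the reactant carries a fluorine on C7 and a phenyl group on C4, and these two carbons are bonded to each other. C7 also bears the vinyl group C9-C6, and C4 bears the vinyl group C8-C1. The step reads `F[C@H:7]([CH:9]=[CH2:6])[C@@H:4](c1ccccc1)[CH:8]=[CH2:1]>>F/[CH:7]=[CH:9]/[CH2:6][CH2:1]/[CH:8]=[CH:4]\c1ccccc1`. C6-C1 forms and C7-C4 breaks, C9-C7 and C4-C8 each rise to a double bond, and C6-C9 and C8-C1 each drop to a single bond.

As drawn, from left to right, this step is a Cope rearrangement.

At the saddle point the reacting atoms form a ring of six atoms, a chair. From the structures one would expect conjugation with the phenyl group to stabilize the radical-like character developing at C4, and this should lower the barrier relative to the unsubstituted hexadiene. The forecaster judged the effect of the fluorine to be far smaller. The forecaster pictured the phenyl group in an axial position, and it reasoned that this position would take back part of the conjugative benefit. The barrier was expected to lie somewhat below the parent value.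

For the reaction energy, the forecaster reasoned that terminal alkenes becoming internal ones and the gain of styrene-type conjugation would both stabilize the product. Relief at the two adjacent substituted carbons of the reactant should add to that. Against this, the forecaster thought that the cis styryl arrangement would twist the phenyl group out of coplanarity and that the vinyl fluoride would bring no special advantage. On balance the step was expected to be downhill.

The level is ωB97M-V/def2-TZVP//B3LYP-D3(BJ)/def2-SVP in the gas phase, the energies are given in electronic energy and a barrier is counted from the reactant at its lowest located minimum, unless something else is named. For this reactant the calculation gives a barrier of 41.5 kcal/mol at ωB97M-V/def2-TZVP//B3LYP-D3(BJ)/def2-SVP in the gas phase, in electronic energy, above the reactant at its lowest located minimum. The blind forecast of 30.0 kcal/mol for the barrier in electronic energy above the reactant at its lowest located minimum at ωB97M-V/def2-TZVP//B3LYP-D3(BJ)/def2-SVP in the gas phase lies 11.5 kcal/mol under the calculated value.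

Going one kind of energy further, the saddle point stands at a barrier of 40.9 kcal/mol at ωB97M-V/def2-TZVP//B3LYP-D3(BJ)/def2-SVP in the gas phase, in electronic energy with zero-point energy, above the reactant at its lowest located minimum. Next comes a barrier of 40.2 kcal/mol at ωB97M-V/def2-TZVP//B3LYP-D3(BJ)/def2-SVP in the gas phase, in enthalpy, above the reactant at its lowest located minimum. The following rung of this ladder is a barrier of 42.4 kcal/mol at ωB97M-V/def2-TZVP//B3LYP-D3(BJ)/def2-SVP in the gas phase, in free energy (harmonic, 1 atm), above the reactant at its lowest located minimum. The treatment of low modes after Grimme gives each vibration an entropy between that of a harmonic oscillator and that of a free rotor, closer to the rotor the softer the vibration, and it leaves zero-point energy and enthalpy harmonic. This treatment gives a barrier of 41.9 kcal/mol at ωB97M-V/def2-TZVP//B3LYP-D3(BJ)/def2-SVP in the gas phase, in free energy (low modes after Grimme, 1 atm), above the reactant at its lowest located minimum. A change of standard state gives a barrier of 42.4 kcal/mol at ωB97M-V/def2-TZVP//B3LYP-D3(BJ)/def2-SVP in the gas phase, in free energy (harmonic, 1 M), above the reactant at its lowest located minimum and a barrier of 41.9 kcal/mol at ωB97M-V/def2-TZVP//B3LYP-D3(BJ)/def2-SVP in the gas phase, in free energy (low modes after Grimme, 1 M), above the reactant at its lowest located minimum.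

The starting point of the count is a separate choice. The path's own starting minimum gives a barrier of 40.7 kcal/mol at ωB97M-V/def2-TZVP//B3LYP-D3(BJ)/def2-SVP in the gas phase, in electronic energy, above the minimum at the reactant end of the path.

The step ends with a reaction energy of -1.7 kcal/mol at ωB97M-V/def2-TZVP//B3LYP-D3(BJ)/def2-SVP in the gas phase, in electronic energy, between the minima at the two ends of the path. The path also carries a reaction energy of -3.6 kcal/mol at B3LYP-D3(BJ)/def2-SVP in the gas phase, in electronic energy, between the minima at the two ends of the path. The calculation also has a reaction energy of -1.1 kcal/mol at ωB97M-V/def2-TZVP//B3LYP-D3(BJ)/def2-SVP in the gas phase, in electronic energy, between the reactant and the product, each at its lowest located minimum. The blind forecast of -7.0 kcal/mol for the reaction energy in electronic energy between the reactant and the product, each at its lowest located minimum at ωB97M-V/def2-TZVP//B3LYP-D3(BJ)/def2-SVP in the gas phase lies 5.9 kcal/mol under the calculated value.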